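`C[c:6]1[n:2][n:7][n:9](Cc2ccccc2)[n:3]1`

Which bonds change between the labelled atoms in this step, and what does each reacting atom bear once it is over? On C6 sits a methyl group and on N9 a benzyl group, a methylene carbon that carries a phenyl ring, in the reaction as drawn: `C[c:6]1[n:2][n:7][n:9](Cc2ccccc2)[n:3]1>>C[C:6]#[N+:3][N-:9]Cc1ccccc1.[N:2]#[N:7]`. The step drawn here, read from left to right, is a loss of dinitrogen from a 2,5-disubstituted tetrazole to a nitrile imine. The reactant `C[c:6]1[n:2][n:7][n:9](Cc2ccccc2)[n:3]1` has a five-membered ring of one carbon and four nitrogens. Going round it from C6, the ring atoms run N2, N7, N9, N3 and back to C6. C6 is the one ring carbon, and it stands between N2 and N3. N9 is the one ring nitrogen with a substituent, and its ring neighbours are N7 and N3; N2, N7 and N3 bear no substituent. Neither the methyl group nor the benzyl group has a bond that changes in this step. Two ring bonds break, C6-N2 and N9-N7, and these two bonds share no atom. No bond forms as drawn. The two breaks cut the ring into a fragment of two atoms, N2 and N7, and a fragment of three atoms, C6, N3 and N9. The fragment of two atoms is `[N:2]#[N:7]`, with N7-N2 drawn as a triple bond. The fragment of three atoms is the open chain `C[C:6]#[N+:3][N-:9]Cc1ccccc1`: C6-N3 is drawn as a triple bond, C6 bears the methyl group, N3 carries a formal positive charge, and N9 carries the benzyl group and a formal negative charge. Gas phase, electronic energies, barriers from the reactant at its lowest located minimum; the geometries come from B3LYP-D3(BJ)/def2-SVP. At B3LYP/def2-SVP this step's barrier is 44.3 kcal/mol, at B3LYP-D3(BJ)/def2-SVP 43.2 kcal/mol: a move by -1.1 kcal/mol. That move has a median of 0.0 kcal/mol in its class (125 steps computed alike) and runs from -0.5 kcal/mol to +0.2 kcal/mol in eight of ten: this step lies under the lower end of that span. The class's median move, 0.0 kcal/mol, is small: what counts on a next step of this class computed alike is the allowance: the barrier at B3LYP/def2-SVP with the median added came within 0.5 kcal/mol of the barrier at B3LYP-D3(BJ)/def2-SVP in eight of ten or more of these steps. For this step the sum is 44.3 kcal/mol and the barrier at B3LYP-D3(BJ)/def2-SVP 43.2 kcal/mol: 1.1 kcal/mol apart, outside the allowance.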